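Before any energy, I look at what hangs on the atoms that have to join. The azide `C[Si](C)(C)[N:6]=[N+:2]=[N-:9]` carries a trimethylsilyl group on N6, and the far end of the chain, N9, carries nothing. The alkyne `Fc1cc(F)cc([C:8]#[CH:1])c1` carries a difluorophenyl ring on C8, while C1 has only its hydrogen. In the product `C[Si](C)(C)[n:6]1[n:2][n:9][cH:1][c:8]1-c1cc(F)cc(F)c1` N6 is bonded to C8 and N9 to C1, so the silyl group and the aryl ring stand on neighbouring ring atoms. The new bonds N6-C8 and N9-C1 form, and a five-membered ring closes with N2 in it.

The step drawn here, read from left to right, is a 1,3-dipolar cycloaddition of an azide to an alkyne.

The forecaster reasoned that the barrier would come from the work of bending the linear azide and the linear alkyne toward the ring. The forecaster expected the silyl group beside the aryl ring to add slightly to that barrier. The forecaster reasoned that the fluorinated ring would pull electron density from the alkyne and that this should trim the barrier slightly. For the overall energy, the forecaster reasoned that trading one pi bond of the alkyne and one of the azide for two sigma bonds and a new ring should make the step run downhill.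

So how high is the climb? The setting, unless another is named: electronic energy, ωB97M-V/def2-TZVP//B3LYP-D3(BJ)/def2-SVP, the gas phase, with a barrier measured from the separated molecules. The calculation shows a barrier of 20.3 kcal/mol at ωB97M-V/def2-TZVP//B3LYP-D3(BJ)/def2-SVP in the gas phase, in electronic energy, above the separated molecules for this step. The blind forecast of 26.0 kcal/mol for the barrier in electronic energy above the separated molecules at ωB97M-V/def2-TZVP//B3LYP-D3(BJ)/def2-SVP in the gas phase turned out 5.7 kcal/mol too high.

The complex of the two partners is another place to start counting, and from there the climb comes out as a barrier of 26.2 kcal/mol at ωB97M-V/def2-TZVP//B3LYP-D3(BJ)/def2-SVP in the gas phase, in electronic energy, above the complex of the two partners. The gap between those two zeros can also be read on the level that made the geometries. Counted from the complex of the two partners the barrier in electronic energy at B3LYP-D3(BJ)/def2-SVP in the gas phase is 8.9 kcal/mol higher than counted from the separated molecules. Keep basis-set superposition in mind: with a double-zeta basis, partners that sit close use each other's basis functions, so the complex and the saddle point both come out a few kcal/mol too low relative to the separated molecules.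

Now keep the structures and change the method. On the geometries optimised at B3LYP-D3(BJ)/def2-SVP, the saddle point's and those of the minima on both sides, the barrier in electronic energy above the separated molecules in the gas phase comes to 14.0 kcal/mol at B3LYP-D3(BJ)/def2-SVP, 23.1 kcal/mol at M06-2X/def2-TZVP, 13.9 kcal/mol at PBE0-D3(BJ)/def2-SVP and 20.3 kcal/mol at ωB97M-V/def2-TZVP. Take the geometry's own level as the reference for two comparisons. In electronic energy in the gas phase, the change from B3LYP-D3(BJ)/def2-SVP to M06-2X/def2-TZVP//B3LYP-D3(BJ)/def2-SVP raises the barrier, counted from the separated molecules, by 9.1 kcal/mol. Beside that, in electronic energy in the gas phase, the change from B3LYP-D3(BJ)/def2-SVP to PBE0-D3(BJ)/def2-SVP//B3LYP-D3(BJ)/def2-SVP moves the barrier, counted from the separated molecules, by 0.1 kcal/mol: the two values count as about the same.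

Last comes the medium, with two solvents and two continuum models for each. At B3LYP-D3(BJ)/def2-SVP, in electronic energy, a conductor-like polarizable continuum model of toluene in place of the gas phase raises the barrier, counted from the separated molecules, by 1.1 kcal/mol, and at B3LYP-D3(BJ)/def2-SVP, in electronic energy, the SMD (solvation model based on density) continuum model of toluene in place of the gas phase moves the barrier, counted from the separated molecules, by 0.4 kcal/mol: the two values count as about the same. The more polar-sounding name on the bottle gets the same pair of tests. At B3LYP-D3(BJ)/def2-SVP, in electronic energy, a conductor-like polarizable continuum model of acetonitrile in place of the gas phase raises the barrier, counted from the separated molecules, by 2.0 kcal/mol, and at B3LYP-D3(BJ)/def2-SVP, in electronic energy, the SMD (solvation model based on density) continuum model of acetonitrile in place of the gas phase moves the barrier, counted from the separated molecules, by 0.9 kcal/mol: the two values count as about the same.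

That leaves where the step ends up, at the closed ring. The calculation finds a -66.2 kcal/mol reaction energy at ωB97M-V/def2-TZVP//B3LYP-D3(BJ)/def2-SVP in the gas phase, in electronic energy, between the separate, relaxed molecules of the two sides. The blind forecast of -58.0 kcal/mol for the reaction energy in electronic energy between the separate, relaxed molecules of the two sides at ωB97M-V/def2-TZVP//B3LYP-D3(BJ)/def2-SVP in the gas phase turned out 8.2 kcal/mol too high. The path itself has a -60.4 kcal/mol reaction energy at ωB97M-V/def2-TZVP//B3LYP-D3(BJ)/def2-SVP in the gas phase, in electronic energy, between the minima at the two ends of the path. The same minima show a -57.2 kcal/mol reaction energy at B3LYP-D3(BJ)/def2-SVP in the gas phase, in electronic energy, between the minima at the two ends of the path.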